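On the board we have `C[N:5](C)[C:1](=O)[C:7]#[C:3]N`: a dimethylamide whose carbonyl carbon carries an alkyne, and the outer alkyne carbon bears a primary amino group. On the other side stands `C[N:5](C)[C:3](N)=[C:7]=[C:1]=O`, where the dimethylamino group sits beside the amino group on one carbon of a cumulated chain that ends in oxygen. As drawn, N5-C3 forms and N5-C1 breaks, and the reacting atoms form a ring of four atoms at the transition state.

Atom by atom, the IAO charge, at B3LYP-D3(BJ)/def2-SVP, in e at the reactant end of the path, then at the transition state, then at the product end: C3 0.07, 0.17, 0.27; C7 -0.17, -0.43, -0.46; C1 0.40, 0.43, 0.35; N5 -0.17, -0.16, -0.14.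

C7 is the inner alkyne carbon, the one bonded to the carbonyl carbon, and the largest shift toward negative charge among the labelled atoms on the way to the transition state is C7's: 0.26 e. C3 is the outer alkyne carbon, which holds the amino group and receives the dimethylamino nitrogen; among the labelled atoms C3 has become more positive by 0.10 e on the way to the transition state, more than any other. Of the whole shift in charge on the labelled atoms the larger part lies before the transition state.

Bond by bond, the Wiberg order (IAO basis, at B3LYP-D3(BJ)/def2-SVP) at the reactant end of the path, the transition state, the product end: N5-C3 0.03, 0.47, 1.23; N5-C1 1.17, 0.78, 0.04; C7-C3 2.58, 1.93, 1.39; C1-C7 1.05, 1.09, 1.94.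

For the bond from the dimethylamino nitrogen to C3 we look at the vibration at the saddle point: the transition state has a single imaginary frequency of 411i cm-1; of the stretching of the two forming and breaking bonds in that mode N5-C3 makes up the largest share, 93%. Added up over the changing bonds that end at one atom, the Wiberg orders at the reactant end of the path, at the transition state and at the product end come to: C7 (C7-C3 and C1-C7): 3.63, 3.02, 3.33, lowest at the transition state; C3 (N5-C3 and C7-C3): 2.61, 2.40, 2.62, lowest at the transition state.

For moving the dimethylamino group across from the carbonyl carbon to the amino-bearing carbon, the computation yields a barrier of 53.3 kcal/mol in electronic energy above the minimum at the reactant end of the path at ωB97M-V/def2-TZVP//B3LYP-D3(BJ)/def2-SVP in the gas phase.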